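`COC(=O)[c:4]1[n:7][n:8][n:3](-c2ccccc2F)[n:1]1`

Which bonds are made and broken among C4, N1, N3, N7 and N8 is read from the labelled reaction `COC(=O)[c:4]1[n:7][n:8][n:3](-c2ccccc2F)[n:1]1>>COC(=O)[C:4]#[N+:1][N-:3]c1ccccc1F.[N:7]#[N:8]`. The step drawn here, read from left to right, is a loss of dinitrogen from a 2-substituted tetrazole to a nitrile imine. The reactant is a methyl ester whose carbonyl carbon is bonded to C4, the single carbon of a five-membered ring. The other four ring members are nitrogens, in the sequence N7, N8, N3, N1, with N7 and N1 each bonded to C4. N3 bears the aryl group, a phenyl ring with a fluorine on the carbon next to the one bonded to N3. Two ring bonds break: C4-N7 and N3-N8. These two bonds lie on either side of N8-N7, and its two nitrogens leave as a separate molecule, dinitrogen, the second product. No bond forms between atoms that are unbonded in the reactant. N8-N7 is a ring bond in the reactant and a triple bond in dinitrogen. C4-N1 is a ring bond in the reactant and a triple bond in the other product. That product is an open chain of C4, N1 and N3, with the ester group at one end and the fluorophenyl group at the other. N1, in the middle, carries a formal positive charge, and N3 carries a formal negative charge. The barriers told here are electronic energies, all at B3LYP-D3(BJ)/def2-SVP; no structure was relaxed in a solvent model: each such model acts on the gas-phase geometries as they are; barriers are heights above the reactant at its lowest located minimum. For this step a barrier of 32.8 kcal/mol in the gas phase stands beside one of 35.0 kcal/mol in a conductor-like polarizable continuum model of toluene, a shift of +2.2 kcal/mol with the change of medium. Looking at all 274 counted steps of this class, the shift of the barrier has +1.7 kcal/mol as its median and +0.6 kcal/mol to +2.0 kcal/mol as the span of eight in ten; this step is one of the counted; it lies above that span. If a further step of this class is in question, the barrier in the gas phase plus 1.7 kcal/mol serves as the estimate of the one in the conductor-like model of toluene; the margin that goes with the estimate is 1.1 kcal/mol (so far does the span reach from its median); the margin is on the shift alone, not on how true the continuum model is; the margin of this class is larger than half of its median shift (1.1 kcal/mol against 1.7 kcal/mol): in eight of ten counted steps the barrier shifts the same way, by +0.6 kcal/mol at one end and +2.0 kcal/mol at the other. For the step at hand, 32.8 kcal/mol plus 1.7 kcal/mol gives 34.5 kcal/mol; computed in the conductor-like model of toluene, the barrier is 35.0 kcal/mol, a distance of 0.5 kcal/mol, inside the margin; had nothing been added, 2.2 kcal/mol would lie between the two; a step past the span's end nearer the median may still be inside the margin, which goes by the longer side.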